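What path does the step `C[C@H:6]([O:1][CH:3]=[CH2:8])[C:4]#[C:9]c1ccc(Br)cc1>>C[CH:6]=[C:4]=[C:9](c1ccc(Br)cc1)[CH2:8][CH:3]=[O:1]` take, and how high is its barrier?

C6 carries a methyl group and a hydrogen, and it stands between O1 and the alkyne carbon C4. C9, the other alkyne carbon, carries a phenyl ring with a bromine at its para position. O1 is also bonded to C3, and C3 is joined by a double bond to C8, a terminal methylene carbon. As drawn, C8-C9 forms and O1-C6 breaks. C3-O1 rises to a double bond, C8-C3 drops to a single bond, and C6-C4 rises to a double bond. C4-C9, drawn triple in the reactant, is drawn double in the product.

As drawn, from left to right, this step is a propargyl Claisen-type [3,3]-sigmatropic rearrangement to an allene.

In the computed transition state, the group on the carbon losing its bond to oxygen is pseudo-equatorial: seen along the breaking bond, it lies farther than that carbon's hydrogen from the carbon beyond the oxygen; the pseudo-axial arrangement was not computed, so this barrier is that of the pseudo-equatorial arrangement alone and is not shown to be the reaction's lowest.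

The forecaster reasoned that the methyl group makes C6 a secondary propargylic carbon. That carbon should stabilize the partial positive charge expected to develop as O1-C6 stretches. O1-C6 should therefore change ahead of C8-C9. The forecaster thought that the aryl ring on C9 would spread the negative or radical-like character gathering at the developing allene terminus. The forecaster argued that this too would lengthen the bond to oxygen before the new carbon-carbon bond tightens. With the breaking bond leading, the transition state should lie near the middle of the path. The forecaster expected the methyl group on C6 and the aryl ring on C9 each to lower the barrier slightly. The forecaster pictured a single transition state with no intermediate, and it concluded that the bonds would change in one stage.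

For the numbers that come, unless something else is named, an energy here is an electronic energy at B3LYP-D3(BJ)/def2-SVP in the gas phase, and a barrier is counted from the minimum at the reactant end of the path. Throughout, by bond order is meant the Wiberg bond order in the IAO basis.

On the way up, watch C8-C9 and O1-C6: 25% into the stretch of the path in which the bonds change, the electronic energy at B3LYP-D3(BJ)/def2-SVP in the gas phase stands at 23.4 kcal/mol above the minimum at the reactant end of the path; C8-C9 is 2.45 Å long (bond order 0.14), O1-C6 is 1.73 Å long (0.63).

Where does the transition state lie? The transition state comes at 39% of the stretch of the path in which the bonds change. At the transition state, O1-C6 is further along than C8-C9. The blind forecast that the transition state would be central holds: judged by how far the bond changes have come at the transition state, 41% on average (under 40% early, over 60% late), the transition state is central; the per cent of the stretch says where it lies on the way, which is another measure.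

How high is the barrier? The calculation gives a barrier in electronic energy above the minimum at the reactant end of the path at ωB97M-V/def2-TZVP//B3LYP-D3(BJ)/def2-SVP in the gas phase that comes to 32.1 kcal/mol. The path itself has a barrier in electronic energy above the minimum at the reactant end of the path at B3LYP-D3(BJ)/def2-SVP in the gas phase that comes to 26.2 kcal/mol. The blind forecast of 29.0 kcal/mol for the barrier in electronic energy above the minimum at the reactant end of the path at B3LYP-D3(BJ)/def2-SVP in the gas phase came out 2.8 kcal/mol too high.

In what sequence do O1-C6 and C8-C9 change? The blind forecast that O1-C6 would change before C8-C9 along the path has the numbers leaning in its favor: they put O1-C6 ahead, though not by enough on every measure for a firm call. The forecast that the path would run in one stage holds: along the path the bonds change in one stage.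

On the descent, C8-C9 and O1-C6 are again the bonds to watch: 75% into the stretch of the path in which the bonds change, the electronic energy at B3LYP-D3(BJ)/def2-SVP in the gas phase stands at 10.0 kcal/mol above the minimum at the reactant end of the path; C8-C9 is 1.83 Å long (bond order 0.76), O1-C6 is 2.23 Å long (0.10). At 75% of that stretch the path is not yet at its end: the energy there lies 30.4 kcal/mol above the minimum at the product end of the path. The step comes with a reaction energy of -20.4 kcal/mol in electronic energy between the minima at the two ends of the path at B3LYP-D3(BJ)/def2-SVP in the gas phase.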